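In the pyrone `O=c1[cH:3][cH:8][cH:6][cH:4]o1`, C3 stands next to the ring carbonyl carbon and C4 is bonded to the ring oxygen, with C6 and C8 between them. In the alkene `[CH2:7]=[C:1](Br)C=O`, C1 carries both the bromine and the aldehyde group, while C7 is a bare methylene end. The reaction as drawn is `O=c1o[cH:4][cH:6][cH:8][cH:3]1.O=C[C:1](Br)=[CH2:7]>>O=C[C@@:1]1(Br)[C@@H:4]2OC(=O)[C@@H:3]([CH:8]=[CH:6]2)[CH2:7]1`. As drawn, from left to right, this step is a Diels-Alder reaction of a 2-pyrone with an alkene. Two bonds form, C3-C7 and C4-C1. C7-C1 drops to a single bond, C3-C8 and C6-C4 drop to single bonds, and C8-C6 rises to a double bond.

The forecaster reasoned that C7 would be the strongly electrophilic carbon of the alkene. The forecaster argued, mistakenly, that the ring oxygen would make C4 the richer end of the ring system; that oxygen in fact enriches the far end, C3. On that mistaken premise, the forecaster took the pairing of C4 with C1 for an imperfect electronic match. The forecaster concluded that C3-C7 should change first, while C4-C1 would be held back by the bromine and aldehyde group on C1. The forecaster expected one continuous stage, since the rigid ring should keep both ends tied together. The forecaster judged that the transition state would sit in the middle of the path, with the cost of losing the ring's delocalization partly paid. The forecaster guessed a barrier from what it pictured as an activated alkene adding to a reluctant ring.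

For what follows, the level is B3LYP-D3(BJ)/def2-SVP in the gas phase, the energies are given in electronic energy and a barrier is counted from the complex of the two partners, unless something else is named. The charges are IAO charges and the bond orders are of Wiberg's kind, in the IAO basis.

Where on the path does the transition state lie? The transition state comes at 41% of the stretch of the path in which the bonds change. The blind forecast that the transition state would be central does not hold: at the transition state the two forming bonds stand, on average, at 39% of their change in bond order; under 40% counts as early and over 60% as late, so it is early; the per cent of the stretch measures something else, the place on the way. The climb to this saddle point stands at a barrier of 23.7 kcal/mol at ωB97M-V/def2-TZVP//B3LYP-D3(BJ)/def2-SVP in the gas phase, in electronic energy, above the complex of the two partners. On the path itself the climb comes out as a barrier of 19.9 kcal/mol at B3LYP-D3(BJ)/def2-SVP in the gas phase, in electronic energy, above the complex of the two partners. The blind forecast of 16.0 kcal/mol for the barrier in electronic energy above the complex of the two partners at B3LYP-D3(BJ)/def2-SVP in the gas phase turned out 3.9 kcal/mol too low.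

The bonds to watch next are C3-C7 and C4-C1. At 50% of the stretch of the path in which the bonds change, the electronic energy at B3LYP-D3(BJ)/def2-SVP in the gas phase is 18.6 kcal/mol above the complex of the two partners, with C3-C7 at 1.79 Å (bond order 0.70), C4-C1 at 2.52 Å (0.29). Do the two bonds change together or one after the other? The blind forecast that C3-C7 would change before C4-C1 along the path holds: along the path C3-C7 changes before C4-C1. C3-C7 reaches half of its change at 38% of the stretch of the path in which the bonds change, and C4-C1 reaches half of its change at 67% of that stretch. The blind forecast that the path would run in one stage holds: along the path the bonds change in one stage.

Further on, attention returns to C4-C1 and its partner bond C3-C7. At 97% of the stretch of the path in which the bonds change, the electronic energy at B3LYP-D3(BJ)/def2-SVP in the gas phase is 7.1 kcal/mol below the complex of the two partners, with C3-C7 at 1.57 Å (bond order 0.94), C4-C1 at 1.76 Å (0.84). At 97% of that stretch the path is not yet at its end: the energy there lies 9.1 kcal/mol above the minimum at the product end of the path. The step as a whole has a -16.2 kcal/mol reaction energy at B3LYP-D3(BJ)/def2-SVP in the gas phase, in electronic energy, between the minima at the two ends of the path.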